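Exam question: for the reaction `c1ccc([Se:4]c2ccccn2)nc1.C[C:7](=[O:2])[O:8][OH:1]>>c1ccc([Se:4](c2ccccn2)=[O:1])nc1.C[C:7]([OH:2])=[O:8]`, state which bonds change, where the transition state lies, how high the barrier is, and in what order the bonds change.

Se4-O1 and H1-O2 have to be made, and O1-H1 and O1-O8 have to be broken. O1 is the atom at the centre of the change: it is in three of these four bonds. As drawn, from left to right, this step is an oxidation of a selenide to the selenoxide by a peracid.

The reactants are the selenide `c1ccc([Se:4]c2ccccn2)nc1` and the peracid `C[C:7](=[O:2])[O:8][OH:1]`. Se4 carries two six-membered rings, each with one nitrogen in the ring, and in the reactant it has no bond to oxygen. The peracid chain runs from C7 through O8 to O1, and O1 bears H1. C7 also carries a methyl group and the doubly bonded O2. In the selenoxide `[O:1]=[Se:4](c1ccccn1)c1ccccn1`, O1 is double-bonded to Se4, and in the carboxylic acid `C[C:7](=[O:8])[OH:2]`, the former H1 stands on O2. As drawn, C7-O2 drops to a single bond and O8-C7 rises to a double bond. What the drawing leaves open is where along the path the transition state lies, how high it stands, and how far each of these bonds has moved at any point. The path has to be followed from the reactant end.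

Two conventions hold throughout: energies are given in electronic energy at B3LYP-D3(BJ)/def2-SVP in the gas phase, unless something else is named, and a barrier is counted from the complex of the two partners, and the bond orders are of Wiberg's kind, in the IAO basis.

The atoms to look at are Se4 and O1, with the peroxide bond O1-O8 beside them. 24% into the stretch of the path in which the bonds change, the electronic energy at B3LYP-D3(BJ)/def2-SVP in the gas phase stands at 12.4 kcal/mol above the complex of the two partners; Se4-O1 is 2.43 Å long (bond order 0.26), H1-O2 is 1.74 Å long (0.11), O1-H1 is 1.00 Å long (0.75), O1-O8 is 1.66 Å long (0.69).

Where does the transition state lie? The transition state lies at 35% of the stretch of the path in which the bonds change. The saddle point carries a 13.1 kcal/mol barrier in electronic energy above the complex of the two partners at B3LYP-D3(BJ)/def2-SVP in the gas phase. Beside it stands a 20.3 kcal/mol barrier in electronic energy above the complex of the two partners at ωB97M-V/def2-TZVP//B3LYP-D3(BJ)/def2-SVP in the gas phase.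

How far have the four bonds come at that point? The four forming and breaking bonds have made 23% of their change in bond order at the transition state, on average: by that measure (under 40% early, over 60% late) it is early; where it lies on the way, in per cent of the stretch, is another measure. How do Se4-O1 and O1-O8 stand there against the two bonds to H1? At the transition state, Se4-O1 is further along than H1-O2, and O1-O8 is further along than O1-H1 at the transition state. H1-O2 and O1-H1 are about equally far along at the transition state.

Along the path the bonds change in one stage. Do the bonds change together or one after the other? Along the path H1-O2 lags behind O1-O8, and along the path Se4-O1 changes before O1-H1. Along the path H1-O2 and O1-H1 change together. Where along the stretch does each bond reach its midpoint? O1-O8 reaches half of its change at 41% of the stretch of the path in which the bonds change, Se4-O1 reaches half of its change at 51% of that stretch, and H1-O2 reaches half of its change at 91% of that stretch.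

The atom to look at next is H1, which has to pass from O1 to O2. 99% into the stretch of the path in which the bonds change, the electronic energy at B3LYP-D3(BJ)/def2-SVP in the gas phase stands at 12.0 kcal/mol below the complex of the two partners; Se4-O1 is 1.79 Å long (bond order 1.03), H1-O2 is 1.08 Å long (0.62), O1-H1 is 1.48 Å long (0.24), O1-O8 is 2.36 Å long (0.03). The point at 99% of that stretch is not the path's end: its energy stands 23.5 kcal/mol above the minimum at the product end of the path. The calculation gives a reaction energy of -35.5 kcal/mol in electronic energy between the minima at the two ends of the path at B3LYP-D3(BJ)/def2-SVP in the gas phase.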